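`C=[C:3]1C[CH:6]1[NH:4][C:8](C)=O`

On a three-membered carbon ring, C3 carries an exocyclic methylene group, and its ring neighbour C6 carries one hydrogen and N4, the nitrogen of an acetamide group whose carbonyl carbon is C8: `C=[C:3]1C[CH:6]1[NH:4][C:8](C)=O>>[H]/[N:4]=[CH:6]/C[C:3](=C)[C:8](C)=O`.

The class of this step gathers steps that start from one molecule, drawn from two public data sets and recomputed at one level, in each of which, as here, a carbon-carbon bond forms, a carbon-carbon bond breaks, a carbon-nitrogen bond breaks and a carbon-nitrogen single bond becomes a double bond. For the class it counts which bonds change and which of them share an atom, nothing else in the molecule; no member has more than 10 non-hydrogen atoms.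

What is the reactant? It is a methylenecyclopropane with an amide nitrogen on the ring. The third ring atom is an unsubstituted methylene carbon, bonded to both C3 and C6. N4 bears one hydrogen and C8, and C8 bears a methyl group and the carbonyl oxygen.

Which bonds change, and between which atoms? C3-C6 breaks, and the ring opens there. C8-N4 breaks, which parts the acetyl group from the nitrogen. C8-C3 forms, a new bond between the carbonyl carbon and the ring carbon that carries the methylene group. C6-N4 rises to a double bond.

Which ring belongs to the saddle point? There the reacting atoms C3, C6, N4 and C8 form a ring of four atoms.

What is new in the product? It is an open chain with a ketone at one end and an imine at the other. C3 now bears the acetyl group, and C6 is the imine carbon, with N4 as an imine nitrogen that bears one hydrogen.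

The two barriers are taken from the minimum at the reactant end of the path; one level serves throughout, B3LYP-D3(BJ)/def2-SVP, for geometries and harmonic frequencies too; free energies are for an ideal gas at 1 atm, 298.15 K; in this class one molecule passes through the saddle point. To the electronic barrier are added the changes in zero-point energy and thermal enthalpy and the entropy term, which is minus the temperature times the change in entropy. For this step the calculation gives 67.3 kcal/mol in electronic energy and 66.7 kcal/mol in free energy: its correction is -0.6 kcal/mol. 151 steps counted for the class: a median correction of -3.0 kcal/mol, four in five between -4.1 kcal/mol and -1.5 kcal/mol; this step's correction lies over that range. Taking 3.0 kcal/mol off the electronic barrier of each of these steps gave the one in free energy to within 1.5 kcal/mol in at least four cases in five: the margin to keep. On this step the rule predicts 64.3 kcal/mol, the calculation finds 66.7 kcal/mol, 2.4 kcal/mol away, outside the margin.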